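What has to be known first is what sits where. In `COc1cccc([C:8]#[N+:9][CH-:5][C:2](C(F)(F)F)=[CH2:3])c1>>COc1cccc([C:8]2=[N:9][CH:5]=[C:2](C(F)(F)F)[CH2:3]2)c1`, the methoxyphenyl ring stands on C8, which is bonded to N9. C5 carries one hydrogen and links N9 to C2, C2 carries the trifluoromethyl group, and C3 is the methylene end of the double bond to C2. The formal charges on the left are positive on N9 and negative on C5; the product as drawn has none. C8-C3 forms, C8-N9 drops to a double bond, C2-C3 drops to a single bond, and C5-C2 rises to a double bond. The product is drawn with a five-membered ring. The step drawn here, read from left to right, is a 1,5-electrocyclisation of a C-vinyl nitrile ylide.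

How high is the saddle point on the way there, and can one number say it? Which kind of energy is being quoted, and from which starting point is it counted? The setting, unless another is named: electronic energy, ωB97M-V/def2-TZVP//B3LYP-D3(BJ)/def2-SVP, the gas phase, with a barrier measured from the reactant at its lowest located minimum.

On those terms the step has a barrier of 9.3 kcal/mol in electronic energy above the reactant at its lowest located minimum at ωB97M-V/def2-TZVP//B3LYP-D3(BJ)/def2-SVP in the gas phase. That figure is a bare electronic energy, so what does the zero-point contribution do to it? Counting it, the step shows a barrier of 8.9 kcal/mol in electronic energy with zero-point energy above the reactant at its lowest located minimum at ωB97M-V/def2-TZVP//B3LYP-D3(BJ)/def2-SVP in the gas phase. And in enthalpy? The calculation arrives at a barrier of 8.4 kcal/mol in enthalpy above the reactant at its lowest located minimum at ωB97M-V/def2-TZVP//B3LYP-D3(BJ)/def2-SVP in the gas phase. Free energy is the next thing to ask for, and here the step carries a barrier of 9.3 kcal/mol in free energy (harmonic, 1 atm) above the reactant at its lowest located minimum at ωB97M-V/def2-TZVP//B3LYP-D3(BJ)/def2-SVP in the gas phase.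

Does the treatment of soft vibrations matter? The treatment after Grimme gives each vibration an entropy between that of a harmonic oscillator and that of a free rotor, the softer vibration lying closer to the rotor, while zero-point energy and enthalpy stay harmonic. With that treatment the step has a barrier of 9.2 kcal/mol in free energy (low modes after Grimme, 1 atm) above the reactant at its lowest located minimum at ωB97M-V/def2-TZVP//B3LYP-D3(BJ)/def2-SVP in the gas phase.

What of the standard state? Taken at the other standard state, the step has a barrier of 9.3 kcal/mol in free energy (harmonic, 1 M) above the reactant at its lowest located minimum at ωB97M-V/def2-TZVP//B3LYP-D3(BJ)/def2-SVP in the gas phase. That state with the low modes after Grimme brings a barrier of 9.2 kcal/mol in free energy (low modes after Grimme, 1 M) above the reactant at its lowest located minimum at ωB97M-V/def2-TZVP//B3LYP-D3(BJ)/def2-SVP in the gas phase.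

One question remains: where does the count begin? The minimum at the reactant end of the path is a starting point of its own, and from it the calculation finds a barrier of 9.5 kcal/mol in electronic energy above the minimum at the reactant end of the path at ωB97M-V/def2-TZVP//B3LYP-D3(BJ)/def2-SVP in the gas phase.

Where does the step lead? The step has a reaction energy that comes to -52.2 kcal/mol in electronic energy between the minima at the two ends of the path at ωB97M-V/def2-TZVP//B3LYP-D3(BJ)/def2-SVP in the gas phase. It also shows a reaction energy that comes to -44.2 kcal/mol in electronic energy between the minima at the two ends of the path at B3LYP-D3(BJ)/def2-SVP in the gas phase.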